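Let us put the step on the board and read it from the left: `OC[C@@H]1[C@@H](O)[C@@H](O)CN1Cc1cccc2c(Cl)cc[n:8]c12.[CH3:4][Br:1]>>OC[C@@H]1[C@@H](O)[C@@H](O)CN1Cc1cccc2c(Cl)cc[n+:8]([CH3:4])c12.[Br-:1]`.

The forecaster thought that the neutral ring nitrogen N8 would attack the methyl carbon C4 from behind. It reasoned that the carbon-bromine bond would break and give a cation and bromide.

The change drawn is an SN2 attack on an alkyl halide by the ring nitrogen of a pyridine-type ring.

We read the drawing slowly. On the left N8 is a neutral ring atom, and C4 carries three hydrogens and the bromine. On the right N8 bears a formal positive charge and is bonded to C4, and the bromine stands alone as an anion. Two bonds change: N8-C4 forms and C4-Br1 breaks.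

Now we retrace the forecaster's reasoning on the height of the barrier. The forecaster reasoned that the barrier would have to pay almost entirely for the separation of charge. The forecaster judged the ring nitrogen to be a moderate nucleophile. The chlorine on the pyridine-type ring should weaken it slightly. The large fused ring system should help by spreading the positive charge. The benzylic arm beside the nitrogen should add a little cost. The forecaster argued that the main counterweight would be the polar substituent. A hydroxyl group on the flexible arm could donate to the departing bromine, and the nearby amine lone pair could ease the positive charge on the ring. Such contacts should lower the barrier somewhat, but the forecaster reasoned that the same contacts in the reactants would offset part of the gain.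

On the lengths, the forecaster reasoned that bromide is a good leaving group, so it expected the carbon-bromine bond to stretch at the transition state. The forecaster pictured a late transition state, and that character should keep N8-C4 short. The forecaster judged one figure for the barrier from this balance, and it judged one length for each of the two bonds.

Now we turn to the calculation. Both energies and geometries are those of OrbMol v2 (a neural network potential). Values are gas-phase electronic energy, counted from the partners' complex, except where stated.

How high is the climb, then? The computation shows a barrier of 36.5 kcal/mol. The blind forecast of 24.0 kcal/mol for the barrier ended up 12.5 kcal/mol too low. A single initial conformer stands behind the barrier.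

Next come the bonds. GFN2-xTB supplied both the charges and the Wiberg bond orders. The computed structure carries a bond order of 0.44 for N8-C4 in the transition state and a bond order of 0.49 for C4-Br1.

For the carbon-bromine bond we set C4-Br1 at 1.94 Å at the reactant end beside C4-Br1 at 2.51 Å in the transition structure. The forecast of 2.45 Å for C4-Br1 turned out 0.06 Å too short.

The new bond gives us N8-C4 at 1.48 Å at the path's end and N8-C4 at 1.90 Å in the transition structure. The guess of 2.03 Å for N8-C4 ended up 0.13 Å too long. The potential mimics ωB97M-V with def2-TZVPD.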